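`C[S:2][O:4][C@@H:8](C(=O)C(F)(F)F)[C:5]#[CH:3]`

A: Look at the sulfenate as drawn. S2 bears a methyl group and is bonded to O4, O4 sits on C8, and C8 also carries a trifluoroacetyl group and the alkyne, with C5 next to C8 and C3 at the terminus.

B: Write the step out.

A: Here it is, with labels on the reacting atoms: `C[S:2][O:4][C@@H:8](C(=O)C(F)(F)F)[C:5]#[CH:3]>>C[S@@:2]([CH:3]=[C:5]=[CH:8]C(=O)C(F)(F)F)=[O:4]`

B: And its class?

A: The step drawn here, read from left to right, is a [2,3]-sigmatropic rearrangement of a propargylic sulfenate to an allenyl sulfoxide.

B: Which bonds must change?

A: C3-S2 forms and C8-O4 breaks, and S2, O4, C8, C5 and C3 make up the ring of five atoms at the transition state. As drawn, C3-C5 drops to a double bond, C5-C8 rises to a double bond and O4-S2 rises to a double bond.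

B: What would one expect from the structures alone?

A: The forecaster reasoned that sulfur would form bonds to carbon readily and at long distance. It expected C3-S2 to begin forming while C8-O4 was still largely intact. The forecaster thought the trifluoroacetyl group on C8 would discourage positive charge there, and it reasoned that this would hold back the cleavage of C8-O4.

B: And the course of the path?

A: The forecaster expected one transition state and no intermediate. It reasoned that the strong sulfur-oxygen double bond and the conjugation of the allene with the ketone would make the step downhill, and that this would keep the transition state from lying too late. It expected the transition state to lie midway. The forecaster thought the trifluoroacetyl group would raise the barrier somewhat.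

B: Then the numbers. What are they counted from?

A: Unless something else is named, barriers are counted from the minimum at the reactant end of the path and given in electronic energy, in the gas phase, at B3LYP-D3(BJ)/def2-SVP. For the bonds, bond orders are Wiberg bond orders in the IAO basis.

B: Where do C3-S2 and C8-O4 stand near the start of the stretch in which the bonds change?

A: Once 2% of the stretch of the path in which the bonds change lies behind, the electronic energy at B3LYP-D3(BJ)/def2-SVP in the gas phase has come to 6.4 kcal/mol above the minimum at the reactant end of the path; C3-S2 measures 2.95 Å (bond order 0.04), C8-O4 measures 1.48 Å (0.87).

B: Where does the transition state lie on that stretch?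

A: 33% of the stretch of the path in which the bonds change lies before the transition state. The blind forecast that the transition state would be central does not hold: judged by how far the bond changes have come at the transition state, 38% on average (under 40% early, over 60% late), the transition state is early; the per cent of the stretch says where it lies on the way, which is another measure.

B: How high is the barrier?

A: The calculation puts the climb at an 18.2 kcal/mol barrier above the minimum at the reactant end of the path, in electronic energy at ωB97M-V/def2-TZVP//B3LYP-D3(BJ)/def2-SVP in the gas phase. The path itself carries a 13.8 kcal/mol barrier above the minimum at the reactant end of the path, in electronic energy at B3LYP-D3(BJ)/def2-SVP in the gas phase. The blind forecast of 26.0 kcal/mol for the barrier in electronic energy above the minimum at the reactant end of the path at B3LYP-D3(BJ)/def2-SVP in the gas phase came out 12.2 kcal/mol too high.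

B: Do C3-S2 and C8-O4 change together or one after the other?

A: The blind forecast that C3-S2 would change before C8-O4 along the path does not hold: along the path C3-S2 lags behind C8-O4. C8-O4 reaches half of its change at 32% of the stretch of the path in which the bonds change, and C3-S2 reaches half of its change at 54% of that stretch.

B: In how many stages does the path run?

A: The blind forecast that the path would run in one stage holds: along the path the bonds change in one stage.

B: What do C3-S2 and C8-O4 look like near the close of the stretch?

A: Once 99% of the stretch of the path in which the bonds change lies behind, the electronic energy at B3LYP-D3(BJ)/def2-SVP in the gas phase has come to 0.3 kcal/mol below the minimum at the reactant end of the path; C3-S2 measures 1.91 Å (bond order 0.73), C8-O4 measures 2.73 Å (0.04). At 99% of that stretch the path is not yet at its end: the energy there lies 3.6 kcal/mol above the minimum at the product end of the path. The step comes out with a reaction energy of -3.9 kcal/mol between the minima at the two ends of the path, in electronic energy at B3LYP-D3(BJ)/def2-SVP in the gas phase. Oxidised sulfur needs a larger basis than def2-SVP. On the same geometries the more reliable ωB97M-V/def2-TZVP gives this step a reaction energy of -12.6 kcal/mol.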